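In `O=[C:1]=[CH2:3].CC(C)[C:5](C)=[C:2]=O>>CC(C)[C@:5]1(C)[C:1](=O)[CH2:3][C:2]1=O` the bonds to be made are C3-C2 and C1-C5, and C3-C1 and C5-C2 each drop to a single bond. The step drawn here, read from left to right, is a [2+2] cycloaddition of two ketenes to a cyclobutane-1,3-dione. One molecule is the unsubstituted ketene `[CH2:3]=[C:1]=O`: C3 is its methylene end and bears two hydrogens, and C1 is double-bonded to both C3 and an oxygen atom. The other molecule is the disubstituted ketene `C[C:5](=[C:2]=O)C(C)C`: C5 bears a methyl group and an isopropyl group, and C2 is double-bonded to both C5 and an oxygen atom. Of the four reacting atoms, C3 and C5 are the ketene termini, and C1 and C2 are the carbons that carry oxygen. Each new bond joins a terminus of one molecule to the oxygen-bearing carbon of the other: the methylene end C3 bonds to C2, and the substituted end C5 bonds to C1. The two carbon-oxygen double bonds are drawn on both sides of the reaction, and the methyl and isopropyl groups stay on C5. The product `CC(C)[C:5]1(C)[C:1](=O)[CH2:3][C:2]1=O` contains a new four-membered carbon ring made up of C5, C1, C3 and C2. In this ring, C1 and C2 are ketone carbons linked to each other through C3 on one side and through C5 on the other. C3 is now a ring methylene group, and C5 is now a quaternary carbon bearing the methyl group, the isopropyl group, C1 and C2. Electronic energies in the gas phase, barriers from the separated molecules; both levels on geometries from B3LYP-D3(BJ)/def2-SVP. Between B3LYP-D3(BJ)/def2-SVP and B3LYP-D3(BJ)/def2-TZVP this step's barrier moves by +2.7 kcal/mol: from 18.8 kcal/mol to 21.5 kcal/mol. Eight of ten of the 99 steps of its class computed alike show a move between +1.7 kcal/mol and +4.0 kcal/mol, with a median of +3.0 kcal/mol: this step lies inside that span. The barrier at B3LYP-D3(BJ)/def2-SVP with the class's median added came within 1.3 kcal/mol of the barrier at B3LYP-D3(BJ)/def2-TZVP in eight of ten or more of these steps: allow for as much on a next step of the class. For this step the sum is 21.8 kcal/mol and the barrier at B3LYP-D3(BJ)/def2-TZVP 21.5 kcal/mol: 0.3 kcal/mol apart, within the allowance.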